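Look for the bonds to make and break in `C/[N:6]=[N+:4](\C)[N-:3]C(=O)C(F)(F)F.C/[CH:9]=[CH:2]/C>>C[N:6]1[N:4](C)[N:3](C(=O)C(F)(F)F)[C@@H:2](C)[C@@H:9]1C`: N6-C9 and N3-C2 form, and nothing drawn breaks outright. The step drawn here, read from left to right, is a 1,3-dipolar cycloaddition of an azimine to an alkene. The azimine is `C/[N:6]=[N+:4](\C)[N-:3]C(=O)C(F)(F)F`, an open chain of three nitrogens running N6, N4, N3. N6 carries a methyl group and is joined to N4 by a double bond. N4 carries a second methyl group and the formal positive charge. N3 carries the formal negative charge and a trifluoroacetyl group, whose carbonyl carbon is bonded straight to N3 and whose other carbon holds three fluorines. The paired charges leave this molecule neutral overall. The alkene is `C/[CH:9]=[CH:2]/C`, drawn as its trans isomer. C9 and C2 are the two carbons of its double bond, and each bears one methyl group and one hydrogen. The two ends of the nitrogen chain are the atoms that take up the alkene: N6 bonds to C9, and N3 bonds to C2. N4, in the middle of the chain, takes no new bond. N6-N4 drops to a single bond, and C9-C2 drops to a single bond. The carbonyl oxygen, the fluorines and the methyl groups see no change in their own bonds. The product `C[C@H:9]1[C@H:2](C)[N:3](C(=O)C(F)(F)F)[N:4](C)[N:6]1C` has a new saturated five-membered ring of three nitrogens and two carbons, and it carries no formal charges. N6 and N4 each bear a methyl group in the ring, N3 bears the trifluoroacetyl group, and C2 and C9 are now stereocentres, each with its methyl group and hydrogen. Gas phase, electronic energies, barriers from the separated molecules; the geometries come from B3LYP-D3(BJ)/def2-SVP. At B3LYP/def2-SVP this step's barrier is 16.4 kcal/mol, at B3LYP-D3(BJ)/def2-SVP 5.7 kcal/mol: a move by -10.7 kcal/mol. In its class, 154 steps computed alike, the same change comes to -10.3 kcal/mol in the median and to between -11.6 kcal/mol and -8.5 kcal/mol in eight of ten: this step lies inside that span. In eight of ten or more of these steps the class's median, added to the barrier at B3LYP/def2-SVP, gave the barrier at B3LYP-D3(BJ)/def2-SVP to within 1.8 kcal/mol: on a next step of the class computed alike allow for that much. For this step the sum is 6.1 kcal/mol and the barrier at B3LYP-D3(BJ)/def2-SVP 5.7 kcal/mol: 0.4 kcal/mol apart, within the allowance. With the geometries unchanged, a better level, ωB97M-V/def2-TZVP, gives this step a barrier of 14.7 kcal/mol.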